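Study note: start with what sits at the reacting atoms in `CC(=O)OC[C:2](=[C:9]=[O:8])[C:6](C)=[O:7].[CH2:4]=[O:10]>>CC(=O)OC[C:2]1=[C:6](C)[O:7][CH2:4][O:10][C:9]1=[O:8]`. As drawn, from left to right, this step is a [4+2] cycloaddition of an alpha-oxoketene with a carbonyl compound to a 1,3-dioxin-4-one.

In `CC(=O)OC[C:2](=[C:9]=[O:8])[C:6](C)=[O:7]`, three carbons need keeping straight. C2 carries a methylene arm that ends in an acetate ester, is doubly bonded to C9 and singly bonded to C6. C9 is the ketene carbon: beyond C2 it bears O8 and nothing else. C6 is a ketone carbon, bearing a methyl group and its carbonyl oxygen, O7. Reading along the chain from O7 through C6 and C2 to C9 gives double, single, double. The partner `[CH2:4]=[O:10]` is formaldehyde: C4 carries two hydrogens and is doubly bonded to O10.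

Two bonds form, and no bond breaks. O7-C4 joins the ketone oxygen to the formaldehyde carbon. C9-O10 joins the ketene carbon to the formaldehyde oxygen. O7-C6 drops to a single bond. C2-C9 drops to a single bond. C4-O10 drops to a single bond. C6-C2 rises to a double bond. The methyl group and the methylene arm with its acetate ester take part in none of these bond changes.

New in `CC(=O)OC[C:2]1=[C:6](C)[O:7][CH2:4][O:10][C:9]1=[O:8]` is a six-membered ring made of C2, C6, O7, C4, O10 and C9, whose one carbon-carbon double bond lies between C2 and C6. C4 now bears two ring oxygens, C6 bears the methyl group and O7, and C9 is an ester carbonyl carbon bearing O8 and O10.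

Gas phase, electronic energies, barriers from the separated molecules; the geometries come from B3LYP-D3(BJ)/def2-SVP. This step's barrier is 2.7 kcal/mol at B3LYP-D3(BJ)/def2-SVP and 6.3 kcal/mol at B3LYP-D3(BJ)/def2-TZVP: it moves by +3.6 kcal/mol. The class's own record, 67 steps computed alike: a median move of +4.4 kcal/mol, eight of ten from +3.5 kcal/mol to +5.4 kcal/mol: this step lies inside that span. What to allow for on a next step of this class computed alike: 1.0 kcal/mol around the barrier at B3LYP-D3(BJ)/def2-SVP with the class's median added, as in eight of ten or more of these steps. For this step the sum is 7.1 kcal/mol and the barrier at B3LYP-D3(BJ)/def2-TZVP 6.3 kcal/mol: 0.8 kcal/mol apart, within the allowance; with nothing added the two barriers lie 3.6 kcal/mol apart; this step is one of the 67 steps counted.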